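What a forecaster can see in this case is limited to the drawing and what can be read from it. It had the two structures and the list of bonds that change, and it had no number from the calculation: no energy, no distance, no bond order. The case is the step `CS[C:7]([O:2][CH2:8][C:5](c1ccccn1)=[CH2:3])=[S:4]>>CS[C:7](=[O:2])[S:4][CH2:3][C:5](c1ccccn1)=[CH2:8]`. The step drawn here, read from left to right, is a concerted [3,3] rearrangement of an O-allylic thiono compound to the S-allylic thiolo compound.

Read from the drawing, C7 carries the methylthio group, a double bond to S4 and a single bond to O2. O2 is joined to the methylene carbon C8, and C8 is joined to C5. C5 bears a pyridine ring and a double bond to the terminal methylene carbon C3. In the step S4-C3 forms and O2-C8 breaks. As drawn, C7-O2 rises to a double bond, C8-C5 rises to a double bond, S4-C7 drops to a single bond and C5-C3 drops to a single bond. The atoms O2, C7, S4, C3, C5 and C8 make up a ring of six at the transition state. This ring has the boat shape, its six atoms lying roughly as in the boat form of cyclohexane.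

The forecaster reasoned that a weak carbon-sulfur double bond would be traded for a much stronger carbon-oxygen double bond. It concluded that the step should be clearly downhill and that the transition state should be early. An early transition state would leave O2-C8 only modestly stretched. The forecaster argued that large, soft sulfur would keep the forming S4-C3 contact well beyond a normal single bond. For the barrier, the forecaster assumed that a boat ring would pay for eclipsing and for a repulsion between C7 and C5. It reasoned that this penalty would place the boat barrier above a chair barrier. The forecaster judged that the pyridine ring on C5 would lower the barrier slightly, and that the methylthio group on C7 would help by making S4 more nucleophilic. The forecaster inferred a barrier from these terms.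

The height of the step comes next. What follows is electronic energy at ωB97M-V/def2-TZVP on geometries from B3LYP-D3(BJ)/def2-SVP in the gas phase wherever nothing else is named, with each barrier counted from the reactant at its lowest located minimum. The calculation gives a barrier in electronic energy above the reactant at its lowest located minimum at ωB97M-V/def2-TZVP//B3LYP-D3(BJ)/def2-SVP in the gas phase that comes to 27.8 kcal/mol. The blind forecast of 31.0 kcal/mol for the barrier in electronic energy above the reactant at its lowest located minimum at ωB97M-V/def2-TZVP//B3LYP-D3(BJ)/def2-SVP in the gas phase was 3.2 kcal/mol too high. Across the whole step stands a -15.7 kcal/mol reaction energy in electronic energy between the separate, relaxed molecules of the two sides at ωB97M-V/def2-TZVP//B3LYP-D3(BJ)/def2-SVP in the gas phase.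

Distances follow, beginning with the bond that breaks. The carbon-oxygen bond starts from an O2-C8 distance of 1.44 Å at the reactant end of the path and stands at an O2-C8 distance of 1.86 Å at the transition state. The forecast of 1.95 Å for O2-C8 was 0.09 Å too long, which counts as a hit. The new sulfur-carbon bond arrives at an S4-C3 distance of 1.85 Å at the product end of the path, and the optimised saddle point has an S4-C3 distance of 2.52 Å at the transition state. The forecast of 2.55 Å for S4-C3 was 0.03 Å too long, which counts as a hit.

Bond orders give a second view of the same structure. By bond order is meant the Wiberg bond order in the IAO basis, by charge the IAO charge, at B3LYP-D3(BJ)/def2-SVP. The saddle point has O2-C8 with a bond order of 0.45 at the transition state and S4-C3 with a bond order of 0.35. Elsewhere in the ring the same structure carries C7-O2 with a bond order of 1.42 and C8-C5 with a bond order of 1.28. Beside them stand S4-C7 with a bond order of 1.35 and C5-C3 with a bond order of 1.48. The atoms at the two ends of the ring's changes can be read in pairs. S4 carries a charge of -0.20 e on S4 at the reactant end of the path and then a charge of -0.15 e on S4 at the transition state. O2 carries a charge of -0.30 e on O2 at the reactant end of the path and then a charge of -0.38 e on O2 at the transition state.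

The remaining question is the position of the saddle point on the path. Along the path the bonds change in one stage. S4-C3 has made 36% of its change in bond order at the transition state, and O2-C8 has made 49% of its change in bond order. The calculation assigns the step a synchronicity of 0.85 at the transition state. On average the two forming and breaking bonds stand at 42% of their change in bond order at the transition state. The blind forecast that the transition state would be early does not hold: this is a central transition state.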